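In the step `CC(=O)c1ccc([N:4]([SiH3:9])[C:3](C)=[O:8])cc1>>CC(=O)c1ccc(/[N:4]=[C:3](\C)[O:8][SiH3:9])cc1`, N4 carries three groups: the silyl group with Si9, a benzene ring with an acetyl group para to the nitrogen, and C3. C3 in turn bears a methyl group and a double bond to O8, so N4 and O8 are both joined to C3. On the right-hand side, Si9 stands on O8 and N4 stays on the same ring. Reading across the arrow, Si9-O8 forms and Si9-N4 breaks. N4-C3 rises to a double bond, and C3-O8 drops to a single bond.

As drawn, from left to right, this step is a 1,3-shift of a silyl group from nitrogen to oxygen.

The forecaster pictured silicon bound to N4 and O8 at once. The forecaster reasoned that silicon would tolerate this arrangement because it would readily expand its coordination. The forecaster expected O8 to reach silicon cheaply. It reasoned that the acetyl group would pull density from N4 through the ring and would weaken the Si9-N4 bond, which should lower the barrier somewhat.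

For the energy of the whole step, the forecaster reasoned that a silicon-oxygen bond would be stronger than a silicon-nitrogen bond, which should favour the product. It expected a cost in return, since the amide would lose its stabilisation. It thought that the acetylphenyl ring would sit better on the product's nitrogen. The forecaster concluded that the step would run downhill.

Barriers are counted from the reactant at its lowest located minimum; unless something else is named they are given in electronic energy, in the gas phase, at ωB97M-V/def2-TZVP//B3LYP-D3(BJ)/def2-SVP. The calculation finds a 10.3 kcal/mol barrier in electronic energy above the reactant at its lowest located minimum at ωB97M-V/def2-TZVP//B3LYP-D3(BJ)/def2-SVP in the gas phase. The blind forecast of 24.0 kcal/mol for the barrier in electronic energy above the reactant at its lowest located minimum at ωB97M-V/def2-TZVP//B3LYP-D3(BJ)/def2-SVP in the gas phase lies 13.7 kcal/mol over the calculated value.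

Five levels can now be set side by side. On the geometries optimised at B3LYP-D3(BJ)/def2-SVP, the saddle point's and those of the minima on both sides, the barrier in electronic energy above the reactant at its lowest located minimum in the gas phase comes to 11.6 kcal/mol at B3LYP-D3(BJ)/def2-SVP, 11.0 kcal/mol at B3LYP-D3(BJ)/def2-TZVP, 13.3 kcal/mol at M06-2X/6-311+G(d,p), 9.0 kcal/mol at PBE0-D3(BJ)/def2-TZVP and 10.3 kcal/mol at ωB97M-V/def2-TZVP. How far does each stand from the level that produced the geometries? In the first case, set against B3LYP-D3(BJ)/def2-SVP, B3LYP-D3(BJ)/def2-TZVP//B3LYP-D3(BJ)/def2-SVP moves the barrier, counted from the reactant at its lowest located minimum, by 0.6 kcal/mol, which counts as about the same, both in electronic energy in the gas phase. In the second case, set against B3LYP-D3(BJ)/def2-SVP, M06-2X/6-311+G(d,p)//B3LYP-D3(BJ)/def2-SVP raises the barrier, counted from the reactant at its lowest located minimum, by 1.7 kcal/mol, both in electronic energy in the gas phase. In the third case, set against B3LYP-D3(BJ)/def2-SVP, PBE0-D3(BJ)/def2-TZVP//B3LYP-D3(BJ)/def2-SVP lowers the barrier, counted from the reactant at its lowest located minimum, by 2.6 kcal/mol, both in electronic energy in the gas phase.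

The path ends with a 0.5 kcal/mol reaction energy in electronic energy between the minima at the two ends of the path at ωB97M-V/def2-TZVP//B3LYP-D3(BJ)/def2-SVP in the gas phase. The calculation also yields a 1.7 kcal/mol reaction energy in electronic energy between the minima at the two ends of the path at B3LYP-D3(BJ)/def2-SVP in the gas phase. The two sides show a 0.5 kcal/mol reaction energy in electronic energy between the separate, relaxed molecules of the two sides at ωB97M-V/def2-TZVP//B3LYP-D3(BJ)/def2-SVP in the gas phase. The blind forecast of -6.0 kcal/mol for the reaction energy in electronic energy between the separate, relaxed molecules of the two sides at ωB97M-V/def2-TZVP//B3LYP-D3(BJ)/def2-SVP in the gas phase lies 6.5 kcal/mol under the calculated value.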